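Start with the groups at the reacting atoms, as drawn: `[H]/N=[C:4](/[CH:1]=[N:6]/C)[N:3](C)N>>C[N:6]([CH:1]=[C:4]=N)[N:3](C)N`. The class of this step gathers steps that start from one molecule, drawn from a public data set and recomputed alike, in each of which, as here, a nitrogen-nitrogen bond forms, a carbon-nitrogen bond breaks, a carbon-carbon single bond becomes a double bond and a carbon-nitrogen double bond becomes a single bond. The sorting looks at the changing bonds and at which of them share an atom, at nothing beyond in the molecule; the members hold up to 9 non-hydrogen atoms.

The reactant is an open chain with no ring. C4 has three neighbours: an imine nitrogen bearing one hydrogen, N3 and C1. N3 belongs to a hydrazine unit and carries a methyl group and an amino group besides its bond to C4. C1 carries one hydrogen and a double bond to N6, and N6 carries a methyl group. N3 and N6 stand on the neighbouring carbons C4 and C1, with no bond between them. In the step the hydrazine unit shifts from carbon to nitrogen: N3-C4 breaks and N3-N6 forms. C4-C1 rises to a double bond and C1-N6 drops to a single bond. At the saddle point the reacting atoms N3, C4, C1 and N6 form a ring of four atoms. The product has a new chain of three nitrogens ending in the amino group, with N6 now bearing its methyl group, N3 and C1 by single bonds. C4 now bears two double bonds and nothing else.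

Gas phase, electronic energies, barriers from the minimum at the reactant end of the path; the geometries come from B3LYP-D3(BJ)/def2-SVP. -1.0 kcal/mol: by so much this step's barrier moves from M06-2X/def2-TZVP, 86.8 kcal/mol, to ωB97M-V/def2-TZVP, 85.8 kcal/mol. That move has a median of -1.4 kcal/mol in its class (67 steps computed alike) and runs from -2.2 kcal/mol to -0.8 kcal/mol in eight of ten: this step lies inside that span. What carries over to a next step computed alike is the barrier at M06-2X/def2-TZVP plus the class's median, with an allowance of 0.8 kcal/mol, as an estimate of the barrier at ωB97M-V/def2-TZVP: the sum lay that near in eight of ten or more of the steps counted. Taken as it is, this step's barrier at M06-2X/def2-TZVP misses the one at ωB97M-V/def2-TZVP by 1.0 kcal/mol; once the median is added the distance is 0.4 kcal/mol (the sum: 85.4 kcal/mol): within the allowance. This step is itself among the 67 steps counted.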